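`CC[C:7](=[O:3])/[CH:4]=[C:9](/C)[O:2][C:8](=O)c1ccccc1F`

O3-C8 has to be made and O2-C8 has to be broken, and the drawn step is `CC[C:7](=[O:3])/[CH:4]=[C:9](/C)[O:2][C:8](=O)c1ccccc1F>>CC/[C:7]([O:3][C:8](=O)c1ccccc1F)=[CH:4]/[C:9](C)=[O:2]`.

As drawn, from left to right, this step is a 1,5-shift of an acyl group between the two oxygens of an enol ester of a 1,3-dicarbonyl compound.

Take nothing from the name; read the atoms. On the left, C8 is the carbonyl carbon of the ester group, and it carries a benzene ring with a fluorine atom on the ring carbon next to the one bound to C8. O2 ties C8 to C9, and C9 also bears a methyl group and is doubly bonded to C4. C4 carries one hydrogen and a single bond to C7. C7 bears an ethyl group and is doubly bonded to O3. On the right, the same acyl group stands on O3, and O2 is the ketone oxygen on C9.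

The drawing asks for a change in the chain between O2 and O3 as well. C7-C4 rises to a double bond, C9-O2 rises to a double bond, O3-C7 drops to a single bond and C4-C9 drops to a single bond. The drawing alone leaves open what all this costs and how the path runs.

Barriers are counted from the minimum at the reactant end of the path; unless something else is named they are given in electronic energy, in the gas phase, at B3LYP-D3(BJ)/def2-SVP. Bond orders are Wiberg bond orders in the IAO basis. The path runs in one stage.

On the way up, how far is O3 from C8, and how firmly is O2 still held to it? 24% into the stretch of the path in which the bonds change, the electronic energy at B3LYP-D3(BJ)/def2-SVP in the gas phase stands at 6.0 kcal/mol above the minimum at the reactant end of the path; O3-C8 is 2.14 Å long (bond order 0.13), O2-C8 is 1.43 Å long (0.87).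

Where, on that same stretch, does the transition state stand? The transition state comes at 52% of the stretch of the path in which the bonds change.

And what does it take, in energy, to carry C8 from O2 to O3? The calculation finds a barrier in electronic energy above the minimum at the reactant end of the path at B3LYP-D3(BJ)/def2-SVP in the gas phase that comes to 12.9 kcal/mol. Beside it stands a barrier in electronic energy above the minimum at the reactant end of the path at ωB97M-V/def2-TZVP//B3LYP-D3(BJ)/def2-SVP in the gas phase that comes to 13.8 kcal/mol.

Has one bond come further than the other at that saddle point? O3-C8 and O2-C8 are about equally far along at the transition state.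

Does that hold along the whole path, or does O2-C8 give way while O3-C8 is still waiting? Along the path O3-C8 and O2-C8 change together.

Where does each of them reach the midpoint of its change? O3-C8 reaches half of its change at 51% of the stretch of the path in which the bonds change, and O2-C8 reaches half of its change at 53% of that stretch.

Beyond the saddle point, how do O3-C8 and O2-C8 stand? 74% into the stretch of the path in which the bonds change, the electronic energy at B3LYP-D3(BJ)/def2-SVP in the gas phase stands at 7.3 kcal/mol above the minimum at the reactant end of the path; O3-C8 is 1.45 Å long (bond order 0.83), O2-C8 is 2.06 Å long (0.18).

At 74% of that stretch the path is not yet at its end: the energy there lies 6.8 kcal/mol above the minimum at the product end of the path. The step carries a 0.5 kcal/mol reaction energy in electronic energy between the minima at the two ends of the path at B3LYP-D3(BJ)/def2-SVP in the gas phase.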